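`[CuH:5]<-1<-2(<-[P:4](C)(CC[P]1(C)C)C)<-[CH2:1]=[CH:3]2CN(C)[C@H]1[C@H](NC(=O)c2ccc(Cl)c(Cl)c2)CCCC1`

Next to Cu5 sit the hydride H5, the phosphorus P4 with its partner phosphorus, and the alkene carbons C1 and C3. Here is the step: `[CuH:5]<-1<-2(<-[P:4](C)(CC[P]1(C)C)C)<-[CH2:1]=[CH:3]2CN(C)[C@H]1[C@H](NC(=O)c2ccc(Cl)c(Cl)c2)CCCC1>>[Cu:5]<-1(<-[P](C)(C)CC[P:4]1(C)C)[C@H:3]([CH3:1])CN([C@H]1[C@@H](CCCC1)NC(=O)c1cc(c(cc1)Cl)Cl)C`. Arrows mark atoms through which ligands lend electrons to the metal, and neighbouring carbons with arrows are held side-on as one unit. In the starting complex Cu5 carries bis(dimethylphosphino)ethane. C3 carries a methylene group that leads to a tertiary amine. That nitrogen holds a methyl group and a cyclohexane ring, and the same ring also bears a dichlorobenzamide group. The step is the shift of a hydride from copper to the end carbon of a bound alkene. As drawn, C1-H5 forms, and Cu5-H5 and Cu5-C1 break. In the end drawing, C1 is a methyl group on C3, C3 is a stereocentre carrying the copper as an alkyl carbon, and the copper still holds both phosphorus atoms. Both energies and geometries stem from a neural network potential named OrbMol v2; OrbMol v2 imitates ωB97M-V/def2-TZVPD, and a small network taught at that level on similar steps corrected both geometries and energies. Which way round does the alkene add? The drawing set the direction of addition, the calculation did not find it, and the direction that puts Cu5 on C1 is not covered here. Did the amide or the chlorinated ring get a turn? No other reactive group of the molecule was examined. Which spin state was used? The complex was taken as a singlet throughout. Now the shape, starting with the metal and its departing partners. Cu5-H5 is 1.58 Å before the step and 1.60 Å at the transition state, and Cu5-C1 moves from 2.14 Å through 2.08 Å at the saddle to 2.91 Å. Next come the carbon that takes the hydrogen and the old alkene. At the transition state C1-H5 is 1.65 Å, after the step 1.09 Å, and C3-C1 is 1.36 Å before the step, 1.43 Å at the saddle and 1.54 Å after the step. Then the copper alkyl and its phosphine. Cu5-C3 is 2.00 Å after the step, and at the transition state Cu5-P4 is 2.26 Å, after the step 2.34 Å. Barriers are counted from the starting form, as gas-phase electronic energy. The hydride shift climbs over an 11.2 kcal/mol barrier. One initial conformer lies behind the barrier. The second minimum sits 9.6 kcal/mol below the first, which leaves a return barrier of 20.8 kcal/mol. The electronic energies include no zero-point energy, and a hydrogen moves in this step.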